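`C[C@H:9](c1ccoc1)[OH:8].CC/[CH:7]=[N:2]/C>>C[C:9](c1ccoc1)=[O:8].CC[CH2:7][NH:2]C`

`C[C@@H:9](c1ncco1)[OH:8].CC/[CH:7]=[N:2]/C>>C[C:9](c1ncco1)=[O:8].CC[CH2:7][NH:2]C`

The two reactions drawn here belong to one class: read from left to right, each is an uncatalysed transfer of two hydrogens from an alcohol to an imine.

The 3-furyl member and the oxazol-2-yl member share one imine, in which C7 carries an ethyl group, N2 carries a methyl group, and C7-N2 is a double bond. Their alcohols share a common frame: C9 carries a methyl group, the hydrogen H9 and the hydroxyl oxygen O8, which in turn carries the hydrogen H8. In both members H9 passes from C9 to C7 and H8 passes from O8 to N2, so H9-C7 and H8-N2 form while H9-C9 and O8-H8 break. C9-O8 rises to a double bond, and C7-N2 drops to a single bond. The one group that is changed is the ring bonded directly to C9, an atom that loses a bond. Each of the two rings has five atoms. The 3-furyl member has a furan ring, joined through a carbon that is bonded to no ring heteroatom. The oxazol-2-yl member has an oxazole ring, joined through the carbon that lies between the ring oxygen and the ring nitrogen. The products are a ketone, with its ring on C9, and one common secondary amine, in which N2 carries the former H8, a methyl group and a propyl group attached through C7.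

The geometries come from the gas phase for both media; the barriers are given in electronic energy, all of them at B3LYP-D3(BJ)/def2-SVP; the two barriers have the same kind of zero: the separated molecules; no lower barrier is named where the two lie within 1.0 kcal/mol.

In the gas phase the calculation gives 17.6 kcal/mol for the 3-furyl member and 18.9 kcal/mol for the oxazol-2-yl member; the 3-furyl member's is the lower by 1.3 kcal/mol.

The barriers in a conductor-like polarizable continuum model of acetonitrile are 18.5 kcal/mol for the 3-furyl member and 18.6 kcal/mol for the oxazol-2-yl member: 0.1 kcal/mol apart, and so too close to call.

The barriers move by +0.9 kcal/mol for the 3-furyl member and by -0.3 kcal/mol for the oxazol-2-yl member between the gas phase and the conductor-like model of acetonitrile; the gap, the oxazol-2-yl member's barrier less the 3-furyl member's, goes from +1.3 kcal/mol to +0.1 kcal/mol: a move of 1.2 kcal/mol.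

Across 192 counted pairs of 189 reactions in this class, the same change of medium moves a barrier by 1.3 kcal/mol in the median and a pair's gap by 0.3 kcal/mol, sizes without sign; eight of ten gaps move by 0.7 kcal/mol or less; of the 103 pairs with a called gap in the gas phase the order is the same in the conductor-like model of acetonitrile for 79, the other way round for none and too close to call for 24; this pair is one of those counted.

For a further pair of this class, what the gap is in the gas phase serves as the estimate in the conductor-like model of acetonitrile, and eight of ten stay within 0.7 kcal/mol of that; a single barrier is another matter: its median move, 1.3 kcal/mol, is at least twice the gap's, 0.3 kcal/mol; the 0.7 kcal/mol comes from the spread of the gaps' moves and says nothing of the error of the continuum model.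

The gap of this pair moves by 1.2 kcal/mol, which lies beyond the 0.7 kcal/mol that covers eight cases of ten; the 3-furyl member has the lower barrier in the gas phase; in the conductor-like model of acetonitrile the two are too close to call.

How often such an estimate holds was counted on some computed cases of the class; for further cases it may hold less often.

With the geometries unchanged, a better level, ωB97M-V/def2-TZVP, gives gas-phase barriers of 27.7 kcal/mol for the 3-furyl member and 29.9 kcal/mol for the oxazol-2-yl member.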